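`C[S:8]C.C1CC1[CH2:9][Cl:7]`

Sulfur S8 carries two methyl groups and has no other neighbours. The other partner holds a ring of three carbons. That ring stands on the methylene carbon C9, which also bears chlorine Cl7. As drawn, the reaction reads `C[S:8]C.C1CC1[CH2:9][Cl:7]>>C[S+:8](C)[CH2:9]C1CC1.[Cl-:7]`. As drawn, from left to right, this step is a bimolecular alkylation of a sulfide by an alkyl halide to a sulfonium salt. S8-C9 forms and C9-Cl7 breaks in the same step; the drawn product has a positive formal charge on S8 and a free chloride.

From the structures one would expect S8 to attack C9 from the side opposite Cl7. The forecaster reasoned that two changes at one carbon would be coupled through its inversion, and it expected a path in one stage. The forecaster reasoned that a neutral pair would have to become a cation and an anion. It argued that a polar continuum would mitigate that cost without removing it. The cyclopropyl ring should lower the barrier slightly. A neutral sulfur should not push hard, so the forecaster expected the carbon-chlorine cleavage to run marginally ahead of the sulfur-carbon formation. It expected the products to lie above the complex of the partners, and that should pull the transition state to a late position.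

What follows is electronic energy at B3LYP-D3(BJ)/ma-def2-SVP (with p functions on hydrogen) in a conductor-like polarizable continuum model of acetonitrile wherever nothing else is named, with each barrier counted from the complex of the two partners; the geometries were optimised in that medium too. The bond orders are of Wiberg's kind, in the IAO basis and the charges are IAO charges.

The bonds to watch are S8-C9 and C9-Cl7: 24% into the stretch of the path in which the bonds change, the electronic energy at B3LYP-D3(BJ)/ma-def2-SVP (with p functions on hydrogen) in a conductor-like polarizable continuum model of acetonitrile stands at 10.9 kcal/mol above the complex of the two partners; S8-C9 is 2.90 Å long (bond order 0.11), C9-Cl7 is 2.25 Å long (0.61).

Where does the transition state lie? The transition state lies at 46% of the stretch of the path in which the bonds change. How high is that saddle point? The calculation gives a barrier in electronic energy above the complex of the two partners at ωB97M-V/def2-TZVP//B3LYP-D3(BJ)/ma-def2-SVP (with p functions on hydrogen) in a conductor-like polarizable continuum model of acetonitrile that comes to 22.2 kcal/mol. Beside it stands a barrier in electronic energy above the complex of the two partners at B3LYP-D3(BJ)/ma-def2-SVP (with p functions on hydrogen) in a conductor-like polarizable continuum model of acetonitrile that comes to 13.3 kcal/mol. The blind forecast of 25.0 kcal/mol for the barrier in electronic energy above the complex of the two partners at B3LYP-D3(BJ)/ma-def2-SVP (with p functions on hydrogen) in a conductor-like polarizable continuum model of acetonitrile came out 11.7 kcal/mol too high. As to the position of the saddle point, the blind forecast that the transition state would be late does not hold: judged by how far the bond changes have come at the transition state, 47% on average (under 40% early, over 60% late), the transition state is central; the per cent of the stretch says where it lies on the way, which is another measure.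

Do the two bonds change together or one after the other? The blind forecast that C9-Cl7 would change before S8-C9 along the path holds: along the path C9-Cl7 changes before S8-C9. In numbers, C9-Cl7 reaches half of its change at 35% of the stretch of the path in which the bonds change, and S8-C9 reaches half of its change at 62% of that stretch. And the number of stages along the way? The blind forecast that the path would run in one stage holds: the path runs in one stage.

Then, at C9, 49% into the stretch of the path in which the bonds change, the electronic energy at B3LYP-D3(BJ)/ma-def2-SVP (with p functions on hydrogen) in a conductor-like polarizable continuum model of acetonitrile stands at 13.3 kcal/mol above the complex of the two partners; S8-C9 is 2.61 Å long (bond order 0.32), C9-Cl7 is 2.55 Å long (0.31). The point at 49% of that stretch is not the path's end: its energy stands 23.2 kcal/mol above the minimum at the product end of the path. The step comes with a -9.9 kcal/mol reaction energy in electronic energy between the minima at the two ends of the path at B3LYP-D3(BJ)/ma-def2-SVP (with p functions on hydrogen) in a conductor-like polarizable continuum model of acetonitrile. The blind forecast that the products would lie above the complex of the partners does not hold at this level.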